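The bonds to be made and broken are named here by the atom labels of the drawn reaction, `C/[N+:10]([CH2-:5])=[CH:2]\[C:7](C)=[O:8].N#CC[C:1]#[CH:6]>>C[N:10]1[CH2:5][C:1](CC#N)=[CH:6][C@@H:2]1[C:7](C)=[O:8]`. The step drawn here, read from left to right, is a 1,3-dipolar cycloaddition of an azomethine ylide to an alkyne.

C2-C6 forms and C5-C1 forms, and the drawing shows no bond that breaks outright and no atom that leaves. The left side holds two molecules. The ylide `[CH2-:5]/[N+:10](C)=[CH:2]/[C:7](C)=[O:8]` has the formal positive charge on N10, which carries a methyl group, and the formal negative charge on C5, a methylene end; C2 is a methine carbon, double-bonded to N10 and bearing an acetyl group through C7. The alkyne `[CH:6]#[C:1]CC#N` is terminal: C6 is its end carbon and bears a hydrogen, and C1 is its inner carbon and bears a cyanomethyl group. The right side holds one molecule, `C[C:7](=[O:8])[C@H:2]1[CH:6]=[C:1](CC#N)[CH2:5][N:10]1C`, with one five-membered ring that contains one nitrogen atom. The new bond C2-C6 joins the acetyl-bearing carbon of the ylide to the hydrogen-bearing end of the alkyne, and the new bond C5-C1 joins the methylene end to the carbon with the cyanomethyl group. C6-C1 is drawn triple in the alkyne and double in the product. The double bond at N10 is gone, and neither formal charge remains. C2 is a stereocentre in the product, drawn as one configuration.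

The class is one in which two molecules become one; a single level serves throughout, B3LYP-D3(BJ)/def2-SVP in the gas phase, for geometries and harmonic frequencies too; the two reaction energies told here are taken between the separate, relaxed molecules of the two sides, as the product side's energy less the reactant side's; each species counts as an ideal gas at 1 atm, 298.15 K. The correction of this step is +16.8 kcal/mol: its reaction energy is -73.9 kcal/mol in electronic energy and -57.1 kcal/mol in free energy. The entropy term alone comes to +13.7 kcal/mol: the product is one molecule where two moved and turned freely, and that motion is now vibration; the remaining +3.1 kcal/mol of the correction comes from zero-point energy and thermal enthalpy. Over all 22,021 computed steps in which two molecules become one, whatever their class, none larger than 28 non-hydrogen atoms, the median of the corrections is +18.1 kcal/mol and four in five fall between +16.1 kcal/mol and +19.7 kcal/mol; a step of an unknown class can go by this: add 18.1 kcal/mol to its electronic reaction energy, give or take 2.0 kcal/mol. The margin is too narrow for some kinds of joining, though, whose correction is only about 15 kcal/mol. In this class by itself 482 steps are counted: a median correction of +17.9 kcal/mol, with four in five from +16.3 kcal/mol to +19.5 kcal/mol; this step lies inside that range. The reaction energy in free energy of a further step of this class is estimated by its electronic reaction energy plus 17.9 kcal/mol, the margin being 1.6 kcal/mol, as far as that range reaches from the median; what the margin covers is the correction's spread, not the error of a reaction energy. This step by the coarser rule: -55.8 kcal/mol, against -57.1 kcal/mol from the calculation, a gap of 1.3 kcal/mol, inside that rule's margin of 2.0 kcal/mol. With the class's median instead, -73.9 kcal/mol plus 17.9 kcal/mol makes -56.0 kcal/mol, 1.1 kcal/mol away from the computed -57.1 kcal/mol, inside the class's margin of 1.6 kcal/mol; the nearer estimate is the class's.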